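A: Take the drawing: `C[CH:3]([N:7](N)[CH:5]=[O:6])[CH3:4]>>[O+:6]#[C-:5].C/[CH:3]=[N:7]\N.[CH4:4]`. The forecaster thought of one concerted push through all of these changes. C3 carries two methyl groups, one of them C4, and N7 carries an amino group and the formyl carbon C5.

B: What would each atom do in that push?

A: H5 would leave C5 and C4 would catch it. C4 would give up C3 in the same motion, while N7-C5 would break and the carbonyl unit would depart as carbon monoxide. The electrons left on C3 and N7 should pair up into the double bond of the hydrazone. The forecaster pictured a five-membered cycle running through H5, C5, N7, C3 and C4.

B: How hard should that be?

A: The forecaster judged the formyl hydrogen a very poor donor. It reasoned that the formyl carbon-hydrogen bond was strong and that the acceptor was a saturated methyl carbon. It argued that three sigma bonds had to break while only one formed. The forecaster concluded that these bond-breaking demands would dominate the barrier.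

B: And what would the saddle point look like?

A: The forecaster expected H5 to be on its way to C4 at the transition state, with the new bond stretched beyond its final length. It reasoned that the amide bond should be substantially broken because the loss of carbon monoxide would release the electrons that drive the rest. The forecaster concluded that the transition state would be late, since heavy bond cleavage was needed before the stabilising products emerged.

B: Then on to the calculation. How high is the climb?

A: Before any energy, one convention: what follows is electronic energy at M06-2X/def2-TZVP on geometries from B3LYP-D3(BJ)/def2-SVP in the gas phase wherever nothing else is named, with each barrier counted from the minimum at the reactant end of the path. The calculation gives a barrier in electronic energy above the minimum at the reactant end of the path at M06-2X/def2-TZVP//B3LYP-D3(BJ)/def2-SVP in the gas phase that comes to 99.7 kcal/mol. The blind forecast of 88.0 kcal/mol for the barrier in electronic energy above the minimum at the reactant end of the path at M06-2X/def2-TZVP//B3LYP-D3(BJ)/def2-SVP in the gas phase lies 11.7 kcal/mol under the calculated value.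

B: And the two ends of the path?

A: Here the computed profile has a reaction energy of 26.3 kcal/mol in electronic energy between the minima at the two ends of the path at M06-2X/def2-TZVP//B3LYP-D3(BJ)/def2-SVP in the gas phase.

B: Now the hydrogen in transit. Where does it stand relative to C4?

A: The optimised structures have C4-H5 measuring 1.10 Å at the product end of the path and C4-H5 measuring 1.45 Å at the transition state. The forecast of 1.45 Å for C4-H5 is exactly the calculated value and counts as a hit.

B: And on the side of C5?

A: The path opens with C5-H5 measuring 1.12 Å at the reactant end of the path, and next comes C5-H5 measuring 1.35 Å at the transition state. C4-H5 at the transition state, 1.45 Å, is longer than C5-H5, 1.35 Å.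

B: What about the amide bond?

A: The calculation has N7-C5 measuring 1.36 Å at the reactant end of the path and N7-C5 measuring 1.58 Å at the transition state. The forecast of 1.90 Å for N7-C5 is 0.32 Å longer than the calculated value.

B: The bond to the departing methyl carbon?

A: There we meet C3-C4 measuring 1.53 Å at the reactant end of the path and then C3-C4 measuring 2.40 Å at the transition state. By bond order is meant the Wiberg bond order in the IAO basis, by charge the IAO charge, at B3LYP-D3(BJ)/def2-SVP. C4 carries a charge of -0.39 e on C4 at the reactant end of the path and then a charge of -0.59 e on C4 at the transition state.

B: How far has each bond come at the saddle point?

A: The two bonds to H5 come first: C4-H5 has made 42% of its change in bond order, and C5-H5 has made 42% of its change in bond order. Along the path C5-H5 and C4-H5 change together. For the heavy atoms, C3-C4 has made 66% of its change in bond order at the transition state, and N7-C5 has made 37% of its change in bond order.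

B: And the two bonds that gain order?

A: The saddle point has C5-O6 with a bond order of 2.04 and C3-N7 with a bond order of 1.39.

B: What is the overall shape of the path?

A: The path runs in two stages through a single transition state, with no minimum between them. On average the four forming and breaking bonds stand at 47% of their change in bond order at the transition state. The blind forecast that the transition state would be late does not hold: the transition state is central.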